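The two molecules are `C[CH3:9]` and `C=[C:3]=[N:4][C:8](N)=[O:6]`. In ethane, C9 is a methyl carbon that carries the other methyl group and the hydrogen H9. In the other molecule, C3 is the central carbon of a cumulated unit: a terminal methylene group on one side, the nitrogen N4 on the other. N4 is bonded to the carbonyl carbon C8, and C8 bears an amino group and the oxygen O6.

What has to change to reach `C=[C:3](/[N:4]=[C:8](/N)[OH:6])[CH2:9]C`? C9-C3 forms and O6-H9 forms, while C9-H9 breaks. In the drawn structures C8-O6 drops to a single bond, C8-N4 rises to a double bond, and C3-N4 drops to a single bond. The ethyl group ends up on C3 and the hydrogen on O6.

What shape does the saddle point take? The reacting atoms C9, H9, O6, C8, N4 and C3 form a ring of six atoms there. The saddle point and the minima on both sides were optimised at B3LYP-D3(BJ)/def2-SVP in the gas phase; every other level is a single point on those geometries.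

How high is the barrier, and how does the number differ from level to level? The convention comes before any energy: unless something else is named, an energy here is an electronic energy at B3LYP-D3(BJ)/def2-SVP in the gas phase, and a barrier is counted from the separated molecules.

At the geometry's own level the calculation gives a 39.2 kcal/mol barrier in electronic energy above the separated molecules at B3LYP-D3(BJ)/def2-SVP in the gas phase.

What results with the same functional and basis set when the dispersion term is left out? The single points yield a 45.0 kcal/mol barrier in electronic energy above the separated molecules at B3LYP/def2-SVP//B3LYP-D3(BJ)/def2-SVP in the gas phase.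

What do the two levels with the other basis set give? One of them returns a 43.7 kcal/mol barrier in electronic energy above the separated molecules at M06-2X/def2-TZVP//B3LYP-D3(BJ)/def2-SVP in the gas phase. The other one comes to a 44.1 kcal/mol barrier in electronic energy above the separated molecules at ωB97M-V/def2-TZVP//B3LYP-D3(BJ)/def2-SVP in the gas phase.

How does each number stand against the geometry's own level? In the order just used, going from B3LYP-D3(BJ)/def2-SVP to B3LYP/def2-SVP//B3LYP-D3(BJ)/def2-SVP, in electronic energy in the gas phase, raises the barrier, counted from the separated molecules, by 5.8 kcal/mol. Next, going from B3LYP-D3(BJ)/def2-SVP to M06-2X/def2-TZVP//B3LYP-D3(BJ)/def2-SVP, in electronic energy in the gas phase, raises the barrier, counted from the separated molecules, by 4.5 kcal/mol. Finally, going from B3LYP-D3(BJ)/def2-SVP to ωB97M-V/def2-TZVP//B3LYP-D3(BJ)/def2-SVP, in electronic energy in the gas phase, raises the barrier, counted from the separated molecules, by 4.8 kcal/mol.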